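In `C/[N:2]=[N+:8](\C)[N-:7]c1ccccc1F.Br[C:6]#[CH:9]>>C[N:2]1[N:8](C)[N:7](c2ccccc2F)[CH:9]=[C:6]1Br`, each atom of the nitrogen chain N2, N8, N7 carries a substituent: a methyl group on N2, a methyl group on N8, and on N7 a phenyl ring with a fluorine atom ortho to the ring carbon bonded to N7. In the other molecule, C6 bears a bromine atom and C9 a hydrogen atom, and these two carbon atoms share a triple bond. As drawn, from left to right, this step is a 1,3-dipolar cycloaddition of an azimine to an alkyne. The azimine is an open chain of three nitrogen atoms, with a double bond between N2 and N8 and a single bond between N8 and N7. N8, the central atom of the chain, holds a formal positive charge and N7 a formal negative charge, and the molecule as a whole is neutral. The alkyne has two different ends, one marked by bromine and the other by hydrogen. The two ends of the nitrogen chain are the atoms that meet the alkyne: N2 bonds to the bromine-bearing C6, and N7 bonds to the hydrogen-bearing C9. Two bonds form, N2-C6 and N7-C9, and N8 takes on no new bond. N2-N8 drops to a single bond, and the triple bond C6-C9 drops to a double bond. At the saddle point, the reacting atoms N2, N8, N7, C9 and C6 form a ring of five atoms. New in the product is a five-membered ring of three nitrogen and two carbon atoms, with a double bond between the carbon atoms, bromine on C6 and hydrogen on C9, and the formal charges are gone. Barriers from the separated molecules, in electronic energy, in the gas phase, on geometries optimised at B3LYP-D3(BJ)/def2-SVP. Between B3LYP/def2-SVP and B3LYP-D3(BJ)/def2-SVP this step's barrier moves by -9.5 kcal/mol: from 19.2 kcal/mol to 9.7 kcal/mol. The 255 steps of its class computed alike show -8.8 kcal/mol in the median for that change, eight of ten between -10.2 kcal/mol and -7.4 kcal/mol: this step lies inside that span. The barrier at B3LYP/def2-SVP with the class's median added came within 1.4 kcal/mol of the barrier at B3LYP-D3(BJ)/def2-SVP in eight of ten or more of these steps: allow for as much on a next step of the class. This step's own sum, 10.4 kcal/mol, misses its barrier at B3LYP-D3(BJ)/def2-SVP by 0.7 kcal/mol: within the allowance.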